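`CCC(=O)[C:4]1=[CH:8][CH2:1][N:3]=[N:7][C@@H:6]1C`

Reading the drawing. The reactant is a six-membered ring with two neighbouring nitrogens in it. Going round: C4, C8, C1, N3, N7, C6, and back to C4. C4 carries the ketone carbonyl directly, with an ethyl group on that carbonyl, and it holds the ring's carbon-carbon double bond to C8. C8 has one hydrogen. C1 is the ring methylene and is bonded to N3. N3 and N7 share a double bond. N7 is bonded to C6, a stereocentre with a methyl group and one hydrogen. So each nitrogen is bonded to one ring carbon, and the ketone sits on C4, right next to C6 and its methyl group.

The reaction as drawn: `CCC(=O)[C:4]1=[CH:8][CH2:1][N:3]=[N:7][C@@H:6]1C>>CCC(=O)/[C:4]([CH:8]=[CH2:1])=[CH:6]\C.[N:3]#[N:7]`.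

The step drawn here, read from left to right, is a retro-Diels-Alder loss of dinitrogen from a 3,6-dihydropyridazine to a diene.

Reading across the arrow: two bonds break, C1-N3 and C6-N7. C1-C8 gains double-bond character, and C4-C6 gains double-bond character. C8-C4 drops to a single bond. N3 and N7 leave as dinitrogen, and their double bond becomes a triple bond. The ring is gone on the right-hand side, and an open chain runs from C1 through C8 and C4 to C6, with the ketone still on C4 and the methyl group still on C6. The hydrogens stay where they are, so C1 ends as a methylene end of the diene.

Ground rules for the numbers. The level is B3LYP-D3(BJ)/def2-SVP in the gas phase and the energies are given in electronic energy, unless something else is named; a barrier is counted from the minimum at the reactant end of the path. The bond orders are of Wiberg's kind, in the IAO basis.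

The bonds to watch along the path are C1-N3 and C6-N7, one on each nitrogen. At 2% of the stretch of the path in which the bonds change the electronic energy at B3LYP-D3(BJ)/def2-SVP in the gas phase is 1.8 kcal/mol above the minimum at the reactant end of the path, with C1-N3 at 1.59 Å (bond order 0.87), C6-N7 at 1.58 Å (0.87).

Where does the transition state lie? The transition state comes at 26% of the stretch of the path in which the bonds change. How far have the bond changes come at that point? Judged by how far the bond changes have come at the transition state, 38% on average (under 40% early, over 60% late), the transition state is early; the per cent of the stretch says where it lies on the way, which is another measure. And how high is it? The calculation finds a barrier in electronic energy above the minimum at the reactant end of the path at B3LYP-D3(BJ)/def2-SVP in the gas phase that comes to 7.7 kcal/mol. Next to it stands a barrier in electronic energy above the minimum at the reactant end of the path at ωB97M-V/def2-TZVP//B3LYP-D3(BJ)/def2-SVP in the gas phase that comes to 10.8 kcal/mol. The path runs in one stage.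

Back to N3 and N7, and to their bonds to C1 and C6. At 74% of the stretch of the path in which the bonds change the electronic energy at B3LYP-D3(BJ)/def2-SVP in the gas phase is 12.6 kcal/mol below the minimum at the reactant end of the path, with C1-N3 at 2.36 Å (bond order 0.10), C6-N7 at 2.26 Å (0.12).

The point at 74% of that stretch is not the path's end: its energy stands 17.8 kcal/mol above the minimum at the product end of the path. The step carries a -30.4 kcal/mol reaction energy in electronic energy between the minima at the two ends of the path at B3LYP-D3(BJ)/def2-SVP in the gas phase.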